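The forecaster had the drawing in front of it, along with the bonds that change, the level and the medium; it had no computed length, charge or energy. A synthetic chemist starts a new scheme from much the same place, so the drawing comes first.

The step as drawn is `CO[C:3]1=[C:1](c2ccncc2)[CH2:6][S:4](=O)(=O)[CH2:5]1>>CO[C:3]([C:1](c1ccncc1)=[CH2:6])=[CH2:5].O=[S:4]=O`. The step drawn here, read from left to right, is a cheletropic loss of sulfur dioxide from a 3-sulfolene to a diene.

The reactant is a ring of five atoms, and one of them is a sulfur carrying two oxygens. Going round the ring, S4 is bonded to C5, C5 to C3, C3 to C1, C1 to C6, and C6 back to S4. C3 carries a methoxy group and C1 carries a pyridine ring, and the ring double bond joins these two carbons. C5 and C6 are the two methylene ends, and each is bonded to S4. Comparing the two sides of the scheme, C6-S4 and C5-S4 break, C1-C3 drops to a single bond, and C6-C1 and C3-C5 each rise to a double bond.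

The forecaster reasoned that two strong carbon-sulfur bonds had to loosen at once. It expected the payback from the new conjugation to come only late on the path. It thought the methoxy group and the pyridine ring would do little directly at C5 and C6. It expected them to lower the barrier slightly through conjugation in the product diene. The forecaster judged the height of the barrier from these points.

For the geometry, the forecaster reasoned that the methoxy group, as a donor, should make the C5 side more willing to let go of sulfur. It expected both carbon-sulfur bonds to be clearly stretched at the transition state, with C5-S4 the longer of the two. The forecaster pictured a central transition state, with the diene partly formed and the sulfur still close by.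

Now to the computed structures, beginning with the two carbon-sulfur bonds. In the calculation the ring begins with C6-S4 measuring 1.82 Å at the reactant end of the path and C5-S4 measuring 1.83 Å. On the pyridine side the optimised structure has C6-S4 measuring 2.37 Å at the transition state. The forecast of 2.33 Å for C6-S4 was 0.04 Å too short, which counts as a hit. On the methoxy side the same structure has C5-S4 measuring 2.08 Å. The forecast of 2.42 Å for C5-S4 was 0.34 Å too long. The guess that C5-S4 would be the longer of the two bonds did not hold.

Distances alone leave the electrons out of the account, so charges and bond orders are the next thing to read. The charges are IAO charges and the bond orders are of Wiberg's kind, in the IAO basis, at B3LYP-D3(BJ)/def2-SVP. The sulfur atom carries 1.94 e on S4 at the reactant end of the path and 1.55 e on S4 at the transition state. The pyridine-side methylene has -0.44 e on C6 at the reactant end of the path and -0.30 e on C6 at the transition state. The methoxy-side methylene has -0.47 e on C5 at the reactant end of the path and -0.42 e on C5 at the transition state.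

The bonds to sulfur come next. The bond order of C5-S4 at the transition state, 0.50, is larger than that of C6-S4, 0.33. The carbon chain of the coming diene carries a C6-C1 bond order of 1.38 at the transition state, a C3-C5 bond order of 1.21 and a C1-C3 bond order of 1.38.

How far have the two breaking bonds come? C6-S4 has covered 58% of the way to its product bond order, and C5-S4 has covered 37% of the way to its product bond order. The two breaking bonds have made 47% of their change in bond order on average. The pair shows a synchronicity of 0.78 at the transition state. The blind forecast that the transition state would be central holds: the transition state is central. The path has a single stage.

That leaves the energy of the step. The level is ωB97M-V/def2-TZVP//B3LYP-D3(BJ)/def2-SVP in the gas phase and the energies are given in electronic energy, unless something else is named; a barrier is counted from the reactant at its lowest located minimum. The step as a whole comes with a reaction energy of 14.6 kcal/mol in electronic energy between the separate, relaxed molecules of the two sides at ωB97M-V/def2-TZVP//B3LYP-D3(BJ)/def2-SVP in the gas phase. The climb to the transition state comes out as a barrier of 32.0 kcal/mol in electronic energy above the reactant at its lowest located minimum at ωB97M-V/def2-TZVP//B3LYP-D3(BJ)/def2-SVP in the gas phase. The blind forecast of 38.0 kcal/mol for the barrier in electronic energy above the reactant at its lowest located minimum at ωB97M-V/def2-TZVP//B3LYP-D3(BJ)/def2-SVP in the gas phase was 6.0 kcal/mol too high.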